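Question: for the rearrangement `CO[C:3](=[CH2:2])[O:4][CH2:7][C:5]([N+](=O)[O-])=[CH2:9]>>CO[C:3]([CH2:2][CH2:9][C:5]([N+](=O)[O-])=[CH2:7])=[O:4]`, how high is the barrier at the level of the geometry, and what do the other levels give on the same set of optimised structures?

Answer. Start with the groups in `CO[C:3](=[CH2:2])[O:4][CH2:7][C:5]([N+](=O)[O-])=[CH2:9]`. C3 carries a methoxy group, the terminal methylene C2 through a double bond, and the oxygen O4. O4 is tied to the methylene C7, and C7 is tied to C5. C5 bears the nitro group and is doubly bonded to the terminal methylene C9. The chain C2, C3, O4, C7, C5, C9 thus has a double bond at each end and a carbon-oxygen single bond in the middle.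

In the product `CO[C:3]([CH2:2][CH2:9][C:5]([N+](=O)[O-])=[CH2:7])=[O:4]` the two chain ends are joined. C2-C9 forms and O4-C7 breaks. C3-O4 rises to a double bond, which makes the ester group, and C7-C5 rises to a double bond, which leaves the nitro group on an alkene carbon again. C2-C3 drops to a single bond, and C5-C9 drops to a single bond. At the saddle point the reacting atoms form a ring of six atoms, in a chair shape.

How high is this saddle point above the reactant, and how far does the number differ between levels? The convention comes before any energy: the level is B3LYP-D3(BJ)/def2-SVP in the gas phase and the energies are given in electronic energy, unless something else is named; a barrier is counted from the reactant at its lowest located minimum. The saddle point and the minima on both sides were optimised once, and every other level is a single point on those structures. For the climb, the barrier in electronic energy above the reactant at its lowest located minimum in the gas phase, always with the saddle point and the minima on both sides as optimised at B3LYP-D3(BJ)/def2-SVP, comes to 14.7 kcal/mol at B3LYP-D3(BJ)/def2-SVP, 18.0 kcal/mol at B3LYP/def2-SVP, 14.4 kcal/mol at B3LYP-D3(BJ)/def2-TZVP and 15.1 kcal/mol at PBE0-D3(BJ)/def2-SVP.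

What is the share of the dispersion term? In the calculation, at B3LYP-D3(BJ)/def2-SVP, in electronic energy, the D3(BJ) dispersion term lowers the barrier, counted from the reactant at its lowest located minimum, by 3.3 kcal/mol. Next comes the other basis set: going from B3LYP-D3(BJ)/def2-SVP to B3LYP-D3(BJ)/def2-TZVP//B3LYP-D3(BJ)/def2-SVP, in electronic energy in the gas phase, moves the barrier, counted from the reactant at its lowest located minimum, by 0.3 kcal/mol, which counts as about the same. With the other functional, going from B3LYP-D3(BJ)/def2-SVP to PBE0-D3(BJ)/def2-SVP//B3LYP-D3(BJ)/def2-SVP, in electronic energy in the gas phase, moves the barrier, counted from the reactant at its lowest located minimum, by 0.4 kcal/mol, which counts as about the same.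

What does the step release? The optimised minima yield a reaction energy of -38.6 kcal/mol in electronic energy between the separate, relaxed molecules of the two sides at B3LYP-D3(BJ)/def2-SVP in the gas phase. With the dispersion term left out the result is a reaction energy of -37.4 kcal/mol in electronic energy between the separate, relaxed molecules of the two sides at B3LYP/def2-SVP//B3LYP-D3(BJ)/def2-SVP in the gas phase. The remaining two single points come out as a reaction energy of -38.3 kcal/mol in electronic energy between the separate, relaxed molecules of the two sides at B3LYP-D3(BJ)/def2-TZVP//B3LYP-D3(BJ)/def2-SVP in the gas phase and a reaction energy of -40.1 kcal/mol in electronic energy between the separate, relaxed molecules of the two sides at PBE0-D3(BJ)/def2-SVP//B3LYP-D3(BJ)/def2-SVP in the gas phase.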